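Drawing first: `C[C:2]#[N+:7][S-:4].C[C:9](c1cccs1)=[O:5]>>C[C:2]1=[N:7][S:4][O:5][C@@:9]1(C)c1cccs1`. The left partner, `C[C:2]#[N+:7][S-:4]`, has a methyl group on C2, and C2 is triple-bonded to N7, which carries a formal positive charge; S4 sits on N7 at the end of the chain and carries a formal negative charge. The right partner, `C[C:9](=[O:5])c1cccs1`, is a ketone: C9 bears a methyl group and a thiophene ring, joined through the ring carbon next to the ring sulfur, and O5 is double-bonded to C9. The step drawn here, read from left to right, is a 1,3-dipolar cycloaddition of a nitrile sulfide to a carbonyl group. This way round is one of two ways in which these two partners could add; calculation alone does not settle which way such partners take in an experiment. Now the bookkeeping for my own use. Two bonds form: C2-C9 joins the nitrile carbon to the carbonyl carbon, and S4-O5 joins the terminal sulfur to the carbonyl oxygen. C9-O5 drops to a single bond. C2-N7 drops from a triple to a double bond. New in the product, `C[C:2]1=[N:7][S:4][O:5][C@@:9]1(C)c1cccs1`: a five-membered ring of C2, N7, S4, O5 and C9, with no formal charges left. S4 now bears N7 and O5, and C9 now has four single bonds, with one configuration drawn at that centre. B3LYP-D3(BJ)/def2-SVP for energies, geometries and harmonic frequencies alike, ideal gases at 298.15 K and 1 atm each; in this class two molecules meet at the saddle point, and barriers count from the separated molecules. From electronic to Gibbs free energy a barrier adds three changes: zero-point energy, thermal enthalpy, and entropy times minus the temperature. In free energy the barrier of this step reads 31.6 kcal/mol, in electronic energy 18.3 kcal/mol: they differ by the correction, +13.3 kcal/mol. By itself the entropy term is +13.1 kcal/mol: two molecules that moved freely are one unit at the saddle point, and that motion is now vibration. Four in five corrections among 52 counted steps of this class fall between +12.3 kcal/mol and +15.1 kcal/mol; the median is +13.8 kcal/mol; the step told here lies inside that range. Add 13.8 kcal/mol to a further step's electronic barrier to estimate its barrier in free energy; of the class's counted steps at least four in five lay within the margin, 1.5 kcal/mol. On this step the rule predicts 32.1 kcal/mol, the calculation finds 31.6 kcal/mol, 0.5 kcal/mol away, inside the margin.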